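Which bonds change between the two sides of `c1cc(-[c:4]2nc[cH:6][n:5][n:8]2)co1.Clc1ccc([C:1]#[CH:2])cc1>>Clc1ccc(-[c:1]2[cH:6]cn[c:4](-c3ccoc3)[cH:2]2)cc1.[N:8]#[N:5]`, and what does each molecule bring to them? C6-C1 and C4-C2 have to form, and C6-N5 and N8-C4 have to break. The step drawn here, read from left to right, is a Diels-Alder reaction of a triazine or pyridazine with an alkyne in which dinitrogen leaves in the same kinetic step. From the saddle point the path followed at this level leads down to the aromatic ring and dinitrogen and passes the bicyclic adduct's geometry without stopping at a minimum. The triazine `[cH:6]1cn[c:4](-c2ccoc2)[n:8][n:5]1` is a six-membered ring of three nitrogen atoms and three carbon atoms. Its two reacting carbons, C4 and C6, are linked through N8 and N5 on one side of the ring. The alkyne `[CH:2]#[C:1]c1ccc(Cl)cc1` has a triple bond between C1 and C2. C6, which carries a hydrogen, is the ring atom that bonds to C1, the alkyne carbon with the para-chlorophenyl group. C4, which carries a furan ring, is the ring atom that bonds to C2, the alkyne carbon with a hydrogen. The product side holds the pyridine `Clc1ccc(-[c:1]2[cH:6]cn[c:4](-c3ccoc3)[cH:2]2)cc1` and dinitrogen `[N:8]#[N:5]`. The pyridine's six-membered ring has five carbon atoms and one nitrogen atom, and C1, C2, C4 and C6 are four of those carbons. C1-C2, the triple bond of the alkyne, is a bond of this ring on the product side. N5 and N8 make up the dinitrogen, where N5-N8 is a triple bond and neither atom has a bond to carbon. For both reaction energies the reactant side's energy is taken off the product side's: a difference between the separate, relaxed molecules of the two sides; energies, geometries and harmonic frequencies alike come from B3LYP-D3(BJ)/def2-SVP, gas phase; in this class two molecules become two others. In electronic energy the reaction energy is -96.3 kcal/mol, with zero-point energy -95.5 kcal/mol: this step's correction comes to +0.8 kcal/mol. Zero-point energy is what vibrations hold even at absolute zero: the correction is the product side's zero-point energy less the reactant side's. Whatever the class, over 2,071 computed steps in which two molecules become two others, the largest with 23 non-hydrogen atoms, the median correction is +1.2 kcal/mol, four in five from -0.2 kcal/mol to +1.8 kcal/mol; where no class is known, add 1.2 kcal/mol to the electronic reaction energy and keep a margin of 1.4 kcal/mol. A step run backwards has the opposite correction, though, so that estimate holds only for steps like those counted. The 156 steps counted for this class have their median correction at +1.0 kcal/mol, and four in five of the corrections lie between +0.6 kcal/mol and +1.4 kcal/mol; this step's own correction lies inside that range. The reaction energy with zero-point energy of a further step of this class is estimated by its electronic reaction energy plus 1.0 kcal/mol, the margin being 0.4 kcal/mol, that range's farthest reach from its median; what the margin covers is the correction's spread, not the error of a reaction energy. For this step the count of molecules alone leads to -95.1 kcal/mol, the calculation to -95.5 kcal/mol: a gap of 0.4 kcal/mol, inside the count's margin of 1.4 kcal/mol. By the class's rule the estimate is -96.3 kcal/mol plus 1.0 kcal/mol, or -95.3 kcal/mol: a gap of 0.2 kcal/mol to the computed -95.5 kcal/mol, inside that rule's margin of 0.4 kcal/mol; of the two the class's rule lands nearer.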